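Look at what sits on the reacting atoms in `c1ccc(-[c:2]2nc[cH:1][n:4][n:3]2)cc1.CS[C:5]#[CH:8]>>CS[c:5]1[cH:1]cn[c:2](-c2ccccc2)[cH:8]1.[N:4]#[N:3]`: C2 carries a phenyl group, C5 carries a methylthio group through its sulfur, and C1 and C8 each carry one hydrogen. The step drawn here, read from left to right, is a Diels-Alder reaction of a triazine or pyridazine with an alkyne in which dinitrogen leaves in the same kinetic step. From the saddle point the path followed at this level leads down to the aromatic ring and dinitrogen and passes the bicyclic adduct's geometry without stopping at a minimum.

What do you have on the left? The first molecule is a phenyl-substituted triazine, a six-membered ring with three nitrogens. In that ring, C2 has N3 as one neighbour and an unlabelled nitrogen as the other, N3 is bonded to N4, and N4 is bonded to C1. An unlabelled carbon bearing a hydrogen links C1 to the unlabelled nitrogen. You can see that C2 and C1 stand opposite each other in the ring. The second molecule is a terminal alkyne with a methyl group on its sulfur, and C5 and C8 are its two triply bonded carbons.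

Which bonds are new on the right? C2-C8 forms and C1-C5 forms, each joining a ring carbon of the triazine to a carbon of the alkyne. Which bonds are gone? C2-N3 breaks and N4-C1 breaks, and N3 and N4 come out of the ring as one unit. That unit is the second product, dinitrogen, with a triple bond between N3 and N4. The first product is a substituted pyridine, a six-membered ring with one nitrogen. Where do its ring atoms come from? C8 and C5 come from the alkyne and stand side by side between C2 and C1, their triple bond now an aromatic ring bond, and the other four ring atoms come from the triazine.

Reaction energies are differences between the separate, relaxed molecules of the two sides; the geometries come from B3LYP-D3(BJ)/def2-SVP and stay the same at both levels; electronic energies in the gas phase are used throughout. At B3LYP/def2-SVP this step's reaction energy is -94.5 kcal/mol; at B3LYP-D3(BJ)/def2-SVP it is -98.5 kcal/mol: the reaction energy shifts by -4.0 kcal/mol. In this class, with 156 steps counted, shifts run from -5.6 kcal/mol to -2.8 kcal/mol in eight cases of ten, with a median of -3.9 kcal/mol; among those counted, this step lies inside that span. Given a further step of the class, the reaction energy at B3LYP-D3(BJ)/def2-SVP is estimated as the one at B3LYP/def2-SVP less 3.9 kcal/mol, allowing 1.7 kcal/mol (how far that span reaches from its median); what the margin covers is the shift's spread among the counted steps, not the error of either level. For this step the rule yields -94.5 kcal/mol less 3.9 kcal/mol, that is -98.4 kcal/mol, where B3LYP-D3(BJ)/def2-SVP gives -98.5 kcal/mol, 0.1 kcal/mol away, inside the margin.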